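`CO[B:3](OC)[CH2:4]/[CH:9]=[CH:7]\C.FC[CH:8]=[O:5]`

Two bonds have to be made and one has to be broken, and you can name them by their labels: C7-C8 and B3-O5 are the new ones, and C4-B3 is the one to go. Here is the step as drawn: `CO[B:3](OC)[CH2:4]/[CH:9]=[CH:7]\C.FC[CH:8]=[O:5]>>CO[B:3](OC)[O:5][C@@H:8](CF)[C@H:7](C)[CH:9]=[CH2:4]`. As drawn, from left to right, this step is an allylboration of an aldehyde.

What are the two molecules on the left? One is a dimethyl ester of a boronic acid: B3 carries two methoxy groups and a four-carbon chain attached through C4. In that chain a double bond joins C9 and C7, C7 bears a methyl group, and the methyl group and C4 stand cis across the double bond. The other molecule is an aldehyde: O5 is doubly bonded to C8, and C8 bears a fluoromethyl group.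

And on the right? You find one molecule, a borate ester. The new bond C7-C8 joins the two carbon skeletons, the new bond B3-O5 ties boron to the former aldehyde oxygen, and C4-B3 is lost. What happens to the bonds that neither form nor break? C7-C9 drops to a single bond, C9-C4 rises to a double bond, and O5-C8 drops to a single bond. C4 is now the methylene end of the chain. C7 and C8 are stereocentres in the product, each with the configuration the drawing gives it.

Geometries, harmonic frequencies and energies are all computed at B3LYP-D3(BJ)/def2-SVP in the gas phase; in this class two molecules become one; a reaction energy here is the product side's energy less the reactant side's, taken between the separate, relaxed molecules of the two sides. For this step the calculation gives a reaction energy of -48.3 kcal/mol in electronic energy and of -44.2 kcal/mol with zero-point energy: its correction is +4.1 kcal/mol. Every vibration keeps some energy even at absolute zero, its zero-point energy; one molecule made from two has more vibrations than the two had together. Whatever the class, over 22,029 computed steps in which two molecules become one, the largest with 28 non-hydrogen atoms, the correction has a median of +4.5 kcal/mol, and four in five lie between +3.4 kcal/mol and +5.6 kcal/mol; where no class is known, add 4.5 kcal/mol to the electronic reaction energy and keep a margin of 1.1 kcal/mol. That count is mostly of cycloadditions, though, and a whole class of any kind can lie outside its margin. For the 98 steps counted in this class alone the correction has a median of +4.0 kcal/mol and spans +3.3 kcal/mol to +4.6 kcal/mol in four cases of five; this step's own correction lies inside that range. For a further step of the class: add 4.0 kcal/mol to its electronic reaction energy to obtain the one with zero-point energy; margin 0.7 kcal/mol (how far that range reaches from its median); it is the correction's spread that the margin measures: how accurate the reaction energy is at this level is another matter. Worked on this step, the rule by the count of molecules gives -43.8 kcal/mol; computed: -44.2 kcal/mol; 0.4 kcal/mol apart, inside the count's margin of 1.1 kcal/mol. The class's rule, worked likewise: -48.3 kcal/mol plus 4.0 kcal/mol gives -44.3 kcal/mol, 0.1 kcal/mol from the computed -44.2 kcal/mol, inside the class's margin of 0.7 kcal/mol; on this step the class's rule is the closer of the two.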